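What can be read off the drawing alone, with nothing yet taken on trust? The reactant `[H]/[N:3]=[C:2](\N)C[C:6](=O)[NH:8]N` is an open chain. C2 carries the imine nitrogen N3 by a double bond, an amino group, and a methylene group. That methylene group links C2 to the carbonyl carbon C6. C6 carries its oxygen and the nitrogen N8, and N8 carries a hydrogen and a terminal amino group. The product `N[C@:2]1([NH:3][NH:8]N)C[C:6]1=O` is a three-membered ring of C2, the methylene carbon and C6, with the carbonyl oxygen still on C6. C2 now holds the amino group and a chain of three nitrogens that starts at N3.

Which bonds have to change for that? C6-C2 forms and closes the ring. N8-N3 forms. N8-C6 breaks. C2-N3 drops to a single bond. The four reacting atoms C2, N3, N8 and C6 make up a ring of four atoms at the transition state.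

What would one expect from these structures? The forecaster reasoned that the amide bond would be costly to break and that neither the ring nor the nitrogen chain would repay that cost. It reasoned that the product should therefore lie high, and that the transition state should be late. The forecaster pictured N8 reaching toward N3 at the outset, which should push electron density onto C2. It expected C2 then to attack C6, so that C6-C2 would change before N8-C6. The forecaster thought that an earlier cleavage would leave an unstabilized fragment. It expected the path to run in two stages over one saddle, and it guessed a barrier to go with all this.

Such claims need conventions before they can be tested. On energies, unless something else is named, an energy here is an electronic energy at B3LYP-D3(BJ)/def2-SVP in the gas phase, and a barrier is counted from the minimum at the reactant end of the path. On how far a bond has come, the bond orders are of Wiberg's kind, in the IAO basis.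

Where do the three bonds stand on the reactant side of the saddle, and what has been paid there? The calculation gives a point for that: at 26% of the stretch of the path in which the bonds change the electronic energy at B3LYP-D3(BJ)/def2-SVP in the gas phase is 108.0 kcal/mol above the minimum at the reactant end of the path, with C6-C2 at 1.86 Å (bond order 0.29), N8-N3 at 1.92 Å (0.34), N8-C6 at 1.55 Å (0.86).

How high is the top? The calculation gives a barrier of 117.5 kcal/mol in electronic energy above the minimum at the reactant end of the path at B3LYP-D3(BJ)/def2-SVP in the gas phase. A second functional on the same geometries gives a barrier of 118.2 kcal/mol in electronic energy above the minimum at the reactant end of the path at ωB97M-V/def2-TZVP//B3LYP-D3(BJ)/def2-SVP in the gas phase. On the height, the blind forecast of 75.0 kcal/mol for the barrier in electronic energy above the minimum at the reactant end of the path at B3LYP-D3(BJ)/def2-SVP in the gas phase came out 42.5 kcal/mol too low.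

Where on the path does that top lie? In the calculation the transition state comes at 38% of the stretch of the path in which the bonds change. On its position, the blind forecast that the transition state would be late does not hold: judged by how far the bond changes have come, the transition state is central.

How do the three bonds compare at the saddle itself? There, at the transition state, C6-C2 and N8-N3 are about equally far along, and at the transition state, C6-C2 is further along than N8-C6.

Does that settle a sequence along the whole path? The halfway marks are what must be known. In the calculation C6-C2 is half changed at 33% of the stretch of the path in which the bonds change, and N8-C6 is half changed at 50% of that stretch. On the sequence, the blind forecast that C6-C2 would change before N8-C6 along the path has the numbers leaning its way: they put C6-C2 ahead, though not by enough on every measure for a firm call.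

Is there a division of the path into parts? On the shape, the forecast that the path would run in two stages does not hold: the path runs in one stage.

What remains to be looked at is the product end. Where do the ring bond, the nitrogen chain and the old bond from N8 to the carbonyl carbon stand there? The calculation gives a point for the product end: at 99% of the stretch of the path in which the bonds change the electronic energy at B3LYP-D3(BJ)/def2-SVP in the gas phase is 94.2 kcal/mol above the minimum at the reactant end of the path, with C6-C2 at 1.50 Å (bond order 0.90), N8-N3 at 1.43 Å (0.98), N8-C6 at 2.25 Å (0.13).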